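How high is the barrier of this step, and which of the many quoted numbers should I call the barrier?

Begin with what sits on the reacting atoms in the drawing: `CO/[CH:3]=[CH:6]/CCC/[CH:7]=[CH:1]/[CH:4]=[CH:2]/Cl>>CO[C@H:3]1[C@@H:6]2CCC[C@H:7]2[CH:1]=[CH:4][C@H:2]1Cl`. C3 carries the methoxy group and C2 carries the chlorine. C6 and C7 are linked by a chain of three methylene carbons. The double bonds C7-C1 and C4-C2 are joined through C1-C4, and C6-C3 is a third double bond. Two bonds form, C7-C6 and C2-C3. C1-C4 rises to a double bond, while C7-C1, C4-C2 and C6-C3 each drop to a single bond. The product has a six-membered ring fused to a five-membered ring.

The step drawn here, read from left to right, is an intramolecular Diels-Alder reaction.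

From these structures one would expect a poor electronic pairing. The forecaster reasoned that the methoxy group and the chlorine would offer little push-pull activation. It thought the alkyl chain on C7 would slightly hinder the approach. The forecaster argued that the tether would remove much of the entropic cost. It concluded that the barrier should lie somewhat above that of an unactivated intermolecular reaction. For the energy of the step, the forecaster reasoned that exchanging two pi bonds for two sigma bonds should release energy. It expected the trans-fused framework and the lost conjugation of the diene to take part of that back.

Numbers need a convention: the level is ωB97M-V/def2-TZVP//B3LYP-D3(BJ)/def2-SVP in the gas phase, the energies are given in electronic energy and a barrier is counted from the reactant at its lowest located minimum, unless something else is named. For this saddle point the calculation arrives at a barrier that comes to 33.9 kcal/mol in electronic energy above the reactant at its lowest located minimum at ωB97M-V/def2-TZVP//B3LYP-D3(BJ)/def2-SVP in the gas phase. The blind forecast of 26.0 kcal/mol for the barrier in electronic energy above the reactant at its lowest located minimum at ωB97M-V/def2-TZVP//B3LYP-D3(BJ)/def2-SVP in the gas phase came out 7.9 kcal/mol too low.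

Now keep the saddle point fixed and change only the kind of energy. Next comes a barrier that comes to 34.4 kcal/mol in electronic energy with zero-point energy above the reactant at its lowest located minimum at ωB97M-V/def2-TZVP//B3LYP-D3(BJ)/def2-SVP in the gas phase. Its enthalpy counterpart is a barrier that comes to 33.1 kcal/mol in enthalpy above the reactant at its lowest located minimum at ωB97M-V/def2-TZVP//B3LYP-D3(BJ)/def2-SVP in the gas phase.

The free energy of activation is the free energy of the saddle point minus that of the reactant, at a chosen temperature and standard state. Taken harmonically, the step has a barrier that comes to 37.8 kcal/mol in free energy (harmonic, 1 atm) above the reactant at its lowest located minimum at ωB97M-V/def2-TZVP//B3LYP-D3(BJ)/def2-SVP in the gas phase. The treatment of the low modes then yields a barrier that comes to 36.5 kcal/mol in free energy (low modes after Grimme, 1 atm) above the reactant at its lowest located minimum at ωB97M-V/def2-TZVP//B3LYP-D3(BJ)/def2-SVP in the gas phase. The change of standard state brings us to a barrier that comes to 36.5 kcal/mol in free energy (low modes after Grimme, 1 M) above the reactant at its lowest located minimum at ωB97M-V/def2-TZVP//B3LYP-D3(BJ)/def2-SVP in the gas phase. All of these numbers belong to one saddle point, so when you quote a barrier, always name its kind of energy.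

Now to where the step leads. The path shows a reaction energy of -21.9 kcal/mol in electronic energy between the minima at the two ends of the path at B3LYP-D3(BJ)/def2-SVP in the gas phase. The path also has a reaction energy of -28.1 kcal/mol in electronic energy between the minima at the two ends of the path at ωB97M-V/def2-TZVP//B3LYP-D3(BJ)/def2-SVP in the gas phase. The step has a reaction energy of -32.9 kcal/mol in electronic energy between the reactant and the product, each at its lowest located minimum at ωB97M-V/def2-TZVP//B3LYP-D3(BJ)/def2-SVP in the gas phase. On the energy of the whole step, the blind forecast of -35.0 kcal/mol for the reaction energy in electronic energy between the reactant and the product, each at its lowest located minimum at ωB97M-V/def2-TZVP//B3LYP-D3(BJ)/def2-SVP in the gas phase came out 2.1 kcal/mol too low.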